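The groups on and next to the reacting atoms can be read from the reaction as drawn, `CC[CH2:8][C:7][N:3](C)C>>CC/[CH:8]=[CH:7]/[N:3](C)C`. As drawn, from left to right, this step is a 1,2-shift of hydrogen in a singlet carbene.

The reactant is an open-chain aminocarbene with no ring and no formal charge. Its carbene carbon, C7, bears no hydrogen and has two neighbours: N3 of a dimethylamino group and C8 of a propyl chain. N3 carries two methyl groups in addition to C7. C8 is a methylene carbon, and it carries two hydrogens, one of them named H8, together with an ethyl group that completes the chain. The two reacting carbons are therefore directly bonded, and the hydrogen that moves starts on the carbon next to the carbene centre. The bond H8-C8 breaks and the new bond H8-C7 forms, so H8 passes between two adjacent atoms. The second hydrogen on C8 stays in place, as does the ethyl group. C8-C7 rises to a double bond. N3 remains attached to C7, and the chain of heavy atoms is the same on both sides of the arrow; reactant and product are isomers. The product is an open-chain enamine. C7 now bears the former H8 and the dimethylamino group, C8 bears one hydrogen and the ethyl group, and these two groups are drawn trans across the new double bond.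

Both barriers are electronic energies in the gas phase, counted from the reactant at its lowest located minimum, on geometries from B3LYP-D3(BJ)/def2-SVP. From B3LYP-D3(BJ)/def2-SVP to ωB97M-V/def2-TZVP this step's barrier goes from 28.8 kcal/mol to 30.9 kcal/mol: by +2.1 kcal/mol. In its class, 117 steps computed alike, the same change comes to +0.8 kcal/mol in the median and to between -0.7 kcal/mol and +2.2 kcal/mol in eight of ten: this step lies inside that span. Add the class's median to a barrier at B3LYP-D3(BJ)/def2-SVP: in eight of ten or more of these steps the sum lay within 1.5 kcal/mol of the barrier at ωB97M-V/def2-TZVP; on a next step of the class allow for as much. For this step too the sum came within the allowance: 29.6 kcal/mol, 1.3 kcal/mol from its barrier at ωB97M-V/def2-TZVP; without the median added the miss is 2.1 kcal/mol; this step is one of the 117 steps counted.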